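What could the forecaster see, and what could it not? It saw the structures, the bonds that change, the level and the medium, and it saw no number of the calculation. The step before it was this: `c1c(C(c2[c:10]([cH:3][c:2](c(F)c2)Cl)[O:7][CH2:8][CH:6]=[CH2:4])=O)cncn1>>[CH:6](=[CH2:8])[CH2:4][C@H:3]1[C:2](Cl)=C(F)C=C(C(c2cncnc2)=O)[C:10]1=[O:7]`

The drawing shows the Claisen rearrangement of an allyl aryl ether.

Which atoms are involved? In the reactant, the ring carbon C10 carries O7, and O7 is bonded to C8 of the allyl group. C6 stands between C8 and C4, and C4 is the methylene end, doubly bonded to C6. The ring neighbour C3 carries a hydrogen, and the carbon beyond it, C2, carries the chlorine. The other ring neighbour of C10 carries a carbonyl group that links to a pyrimidine ring. As drawn, C4-C3 forms and C8-O7 breaks. In the product, the double bond lies between C6 and C8, and O7 is a carbonyl oxygen on C10.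

How hard should the step be? The forecaster reasoned that the ring would lose its benzene character with nothing gained in return at this stage. It expected a strongly activated step. The forecaster thought the acyl group might lower the barrier slightly by favouring polarisation of the breaking bond. It expected the chlorine on C2 to make C3 less nucleophilic. The forecaster concluded that these effects should largely cancel.

What should the transition state look like? The forecaster pictured the allyl fragment held weakly between oxygen and carbon. It reasoned that bond breaking would run ahead of bond making. The cost of disrupting the ring should keep the forming bond long, and C8-O7 should be strongly stretched.

How high does the barrier lie? For the energies, the measure is gas-phase electronic energy, from the reactant-side minimum.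

The neural network potential OrbMol v2 yielded both energies and geometries.

The calculation gives a 36.3 kcal/mol barrier. The blind forecast of 35.5 kcal/mol for the barrier lies 0.8 kcal/mol under the calculated value. The path was followed from a single initial conformer.

What separates the two sides of the step? The step has a reaction energy of 9.5 kcal/mol between the path's two minima.

What do the bonds look like at the saddle point? Wiberg bond orders stem from GFN2-xTB. The two bonds drawn as forming and breaking show a C4-C3 bond order of 0.36 at the saddle point and a C8-O7 bond order of 0.32. Within the allyl unit, the saddle point has a C6-C8 bond order of 1.48 and a C4-C6 bond order of 1.45. Around the ring and its oxygen, the same structure has a C10-C3 bond order of 1.19, a C3-C2 bond order of 1.24 and an O7-C10 bond order of 1.44.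

How long is the breaking bond? The optimised reactant has C8-O7 measuring 1.44 Å at the start of the path, and the saddle point has a C8-O7 separation of 2.07 Å in the transition state. The guess of 2.17 Å for C8-O7 is 0.10 Å longer than the calculated value.

And the forming bond? The optimised product has C4-C3 of length 1.56 Å at the path's end, and the saddle point has C4-C3 of length 2.14 Å in the transition state. The guess of 2.32 Å for C4-C3 is 0.18 Å longer than the calculated value. The potential was trained to match ωB97M-V/def2-TZVPD. To match DFT on similar steps, the energy of the saddle point was lowered by three tenths of a kcal/mol.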